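What happens in this step, and how far does its barrier depend on the kind of calculation behind it?

Start with what sits on and next to the reacting atoms in `C[SiH:4](C)[O:2]/[CH:1]=[CH:6]\[C:5](c1ccc([N+](=O)[O-])cc1)=[O:3]>>C[SiH:4](C)[O:3]/[C:5](c1ccc([N+](=O)[O-])cc1)=[CH:6]\[CH:1]=[O:2]`. Silicon, Si4, carries two methyl groups and one hydrogen, and its fourth bond goes to O2. C5 carries a nitrophenyl ring, with the nitro group para to C5, and C1 and C6 each carry one hydrogen. The step drawn here, read from left to right, is a 1,5-shift of a silyl group between the two oxygens of a silyl enol ether of a 1,3-dicarbonyl compound.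

Now read along the reactant, `C[SiH:4](C)[O:2]/[CH:1]=[CH:6]\[C:5](=[O:3])c1ccc([N+](=O)[O-])cc1`, and you meet O2, C1, C6, C5 and O3, a chain of five atoms that starts and ends at oxygen. O2 is the enol ether oxygen, bonded to Si4 and to C1. C1 and C6 share the carbon-carbon double bond, drawn cis, with O2 and C5 on the same side. C5 is a ketone carbon and O3 is its carbonyl oxygen, which bears no silicon in the reactant.

The O2-Si4 bond breaks and the O3-Si4 bond forms. Along the chain, C1-O2 rises to a double bond and C6-C1 drops to a single bond. C5-C6 rises to a double bond and O3-C5 drops to a single bond. The product, `C[SiH:4](C)[O:3]/[C:5](=[CH:6]\[CH:1]=[O:2])c1ccc([N+](=O)[O-])cc1`, has silicon on O3, and C5 now bears O3 and the nitrophenyl ring on its new double bond. C1 is now an aldehyde carbon. Silicon keeps its two methyl groups and its hydrogen, and the formal charges stand in the nitro group alone on both sides.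

The geometries come from B3LYP-D3(BJ)/def2-SVP; the barriers, electronic energies in the gas phase, count from the reactant at its lowest located minimum. From M06-2X/def2-TZVP to ωB97M-V/def2-TZVP this step's barrier goes from 9.4 kcal/mol to 8.1 kcal/mol: by -1.3 kcal/mol. In its class, 49 steps computed alike, the same change comes to -1.4 kcal/mol in the median and to between -1.9 kcal/mol and -0.8 kcal/mol in eight of ten: this step lies inside that span. For a next step of this class computed alike: add the class's median to the barrier at M06-2X/def2-TZVP and allow for 0.6 kcal/mol: so near the sum came to the barrier at ωB97M-V/def2-TZVP in eight of ten or more of these steps. On this step itself 9.4 kcal/mol with the median added gives 8.0 kcal/mol, 0.1 kcal/mol from the 8.1 kcal/mol at ωB97M-V/def2-TZVP: within that allowance.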